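`O=[S:8]1(=O)[CH2:6][C:5](F)=[C:2](Cl)[CH2:9]1`

C6-S8 and C9-S8 are the bonds to watch in `O=[S:8]1(=O)[CH2:6][C:5](F)=[C:2](Cl)[CH2:9]1>>O=[S:8]=O.F[C:5](=[CH2:6])[C:2](Cl)=[CH2:9]`. The starting material is a neutral five-membered ring of one sulfur and four carbons, a cyclic sulfone whose sulfur carries two double-bonded oxygens. S8 is joined to two methylene carbons, C6 and C9, and these are joined to C5 and C2, the two ends of the ring double bond. C5 carries the fluorine and C2 the chlorine, so the two halogens stand on neighbouring carbons. C6-S8 breaks and C9-S8 breaks, which opens the ring and releases S8 with its two oxygens as sulfur dioxide. In the four-carbon chain that remains, C6-C5 rises to a double bond, C2-C9 rises to a double bond, and C5-C2 drops to a single bond. The result is an open-chain diene with C6 and C9 as its terminal carbons.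

34 reactions that we have computed ourselves make up a card (the numbers of one class's reactions, counted together) of this reaction's class: each is, as drawn, a cheletropic loss of sulfur dioxide from a 3-sulfolene to a diene; these reactions all start from a 3,4-disubstituted 3-sulfolene with a chloro, methoxy, methoxycarbonyl or trifluoromethyl group on a double-bond carbon of the ring; each holds 9 to 13 non-hydrogen atoms in all. Among the card's reactions the group on the other double-bond carbon changes. A barrier counts from the minimum at the reactant end of the path; all energies are electronic, at ωB97M-V/def2-TZVP//B3LYP-D3(BJ)/def2-SVP in the gas phase. 33.9 kcal/mol is the card's median barrier, and 30.8 kcal/mol to 35.3 kcal/mol holds eight of ten of its barriers. Tried on its own members, each left out in turn, the median of the others misses the calculated barrier by 1.7 kcal/mol on the mean; 68% of these estimates lie within two kcal/mol. The other members' median gives this reaction 33.7 kcal/mol. Computed for this reaction itself, the barrier is 34.0 kcal/mol. Held against the range that eight in ten of the card's barriers fill, this barrier lies inside it. The estimate came out 0.3 kcal/mol too low, a miss smaller than the card's mean error of 1.7 kcal/mol. Of the two breaking bonds the card counts, in each reaction, the shorter and the longer; at the saddle point, eight of ten of the card's reactions show the shorter breaking bond (C9-S8 here) at 2.07 Å to 2.23 Å; estimate 2.19 Å, calculation 2.22 Å; eight of ten of the card's reactions show the longer breaking bond (C6-S8 here) at 2.36 Å to 2.42 Å; estimate 2.40 Å, calculation 2.39 Å.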